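Take the rearrangement `C=[C:7]([O:1]C)/[C:5](N)=[CH:3]\C>>C=[C:7]=[C:5](N)[C@@H:3](C)[O:1]C`, in which a methoxy group changes its carbon within one molecule. How high is the barrier above the reactant, and what is the reaction energy? Give both in the following convention. The RGD1 data set reports no path followed from this saddle point at a DFT level; it assigned the saddle point to this reaction with a trained classifier. The saddle point and the energies are the set's: electronic energies at B3LYP-D3/TZVP in the gas phase, each side as the set optimised it. Ours, at B3LYP-D3(BJ)/def2-SVP on the set's geometries, are the bond orders (Wiberg, IAO basis) and the IAO charges.

What has to be known before any energy is named? To begin with, which bonds change. In the reactant O1 carries a methyl group and is bonded to C7, which also holds a terminal methylene group by a double bond. C7 is joined by a single bond to C5, the carbon that bears the amino group, and C5 is doubly bonded to C3. In the product O1 sits on C3. So C3-O1 forms and C7-O1 breaks. C5-C3 drops to a single bond, and C7-C5 rises to a double bond, which leaves C7 with two double bonds in the product.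

What shape does the saddle point have? O1, C7, C5 and C3 are the reacting atoms, and they form a ring of four atoms at the transition state.

How does O1 stand to its two carbons there? The optimised saddle point has C3-O1 at 2.13 Å and C7-O1 at 2.10 Å at the transition state. In bond orders this comes with a C3-O1 bond order of 0.39 and a C7-O1 bond order of 0.37.

Which of the two has come further? On the shares of change: C7-O1 has made 65% of its change in bond order, and C3-O1 has made 41% of its change in bond order. What of the carbon skeleton between them? The calculation finds a C5-C3 bond order of 1.30 and a C7-C5 bond order of 1.44.

Where does the saddle point stand between the two sides? On that, this is a central transition state.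

Now the height. For this four-membered arrangement the computed result is an 83.0 kcal/mol barrier above the reactant. How do the two sides compare? The product stands at a reaction energy that comes to 13.7 kcal/mol. The back reaction has a reverse barrier above the product that comes to 69.3 kcal/mol.

The answer: a barrier of 83.0 kcal/mol above the reactant at B3LYP-D3/TZVP; a reaction energy of 13.7 kcal/mol at B3LYP-D3/TZVP.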